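What changes when this dioxirane meets this bromopyridine, and how high is the barrier of that step?

Let us begin with what sits on the labelled atoms in the drawing: `Brc1ccc[n:5]c1.C[C:6]1(C(F)(F)F)[O:1][O:9]1>>Brc1ccc[n+:5]([O-:1])c1.C[C:6](C(F)(F)F)=[O:9]`. The step drawn here, read from left to right, is an oxidation of a pyridine at nitrogen to its N-oxide by a dioxirane.

Take the bromopyridine. N5 is the nitrogen of a six-membered ring, and its two neighbours are ring carbons, each bearing a hydrogen. N5 itself carries no hydrogen, no substituent and no formal charge. The bromine stands on a ring carbon meta to N5, with one ring carbon between that carbon and the nitrogen.

Now the dioxirane. Its three-membered ring consists of C6, O1 and O9. The two oxygens are joined to each other by a single bond, and each is joined to C6 by a single bond. Neither oxygen bears anything outside the ring. C6 carries two groups beyond its ring bonds: a methyl group and a trifluoromethyl group.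

Between the two sides of the arrow, O1 changes partners. N5-O1 forms. O1-O9 breaks, and O1-C6 breaks as well, so the three-membered ring opens. O9-C6 rises to a double bond.

What is new on the right is this: N5 bears O1 and a formal positive charge, O1 bears a formal negative charge, and C6 and O9 make up the carbonyl group of a ketone, with the methyl and trifluoromethyl groups on its carbon.

Both barriers count from the separated molecules, at B3LYP-D3(BJ)/def2-SVP, with geometries and harmonic frequencies of that level, as ideal gases at 298.15 K and 1 atm each; in this class two molecules meet at the saddle point. Zero-point energy, thermal enthalpy and entropy all change on the way up; the first two changes, and minus the temperature times the third, make the electronic barrier a free energy of activation. For this step the calculation gives 3.4 kcal/mol in electronic energy and 15.8 kcal/mol in free energy: its correction is +12.4 kcal/mol. +12.3 kcal/mol is the entropy term by itself: where two molecules moved and turned freely, one unit does so at the saddle point, and the rest has become vibration. The median of the corrections over 33 counted steps of this class is +11.9 kcal/mol; between +9.9 kcal/mol and +12.5 kcal/mol lie four of five; the step told here lies inside that range. The rule to carry over: electronic barrier plus 11.9 kcal/mol gives the barrier in free energy, within 2.0 kcal/mol for at least four in five counted steps. Here: 15.3 kcal/mol by the sum, 15.8 kcal/mol by the calculation: 0.5 kcal/mol apart, inside the margin.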